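Student: In `C[NH:7][CH:2]=O.N/[N:8]=[CH:3]\N>>C[NH:7][N:8](N)[C@@H:3](N)[CH:2]=O`, what happens at the reacting atoms, and which bonds change between which of them?

Tutor: Start with the groups on those atoms as drawn. In `C[NH:7][CH:2]=O`, a formamide, C2 carries a hydrogen and a doubly bonded oxygen, and its neighbour N7 carries a hydrogen and a methyl group. In `N/[N:8]=[CH:3]\N`, C3 and N8 are joined by a double bond; C3 carries a hydrogen and an amino group, and N8 carries a second amino group. A class here gathers steps in which the same bonds change; in this step a carbon-carbon bond forms, a nitrogen-nitrogen bond forms, a carbon-nitrogen bond breaks and a carbon-nitrogen double bond becomes a single bond; its fellow members are steps that start from two molecules, from a public data set, recomputed here. In the steps of one class the same bonds change and the same ones share an atom; the members have at most 10 non-hydrogen atoms. Now put that change on the labelled atoms. N7-C2 breaks, which parts the formyl group from the methylamino group. C2 forms a new bond to C3, and N7 forms a new bond to N8. C3-N8 drops to a single bond. At the saddle point the reacting atoms C2, C3, N8 and N7 form a ring of four atoms. In the product, `C[NH:7][N:8](N)[C@@H:3](N)[CH:2]=O`, N7 now bears the methyl group, a hydrogen and N8. N8 bears N7, C3 and an amino group, and C3 bears N8, the formyl group, an amino group and a hydrogen. Electronic energies in the gas phase, barriers from the separated molecules; both levels on geometries from B3LYP-D3(BJ)/def2-SVP. Between M06-2X/def2-TZVP and ωB97M-V/def2-TZVP this step's barrier moves by -2.5 kcal/mol: from 62.1 kcal/mol to 59.6 kcal/mol. Over 44 steps of the class, computed alike, that change has a median of -1.7 kcal/mol; its middle eight tenths run from -2.5 kcal/mol to -0.9 kcal/mol: this step lies at the lower edge of that span. For a next step of this class computed alike, add the class's median to its barrier at M06-2X/def2-TZVP and allow 0.8 kcal/mol either way for the barrier at ωB97M-V/def2-TZVP: eight of ten or more of the counted steps lay inside. If nothing is added, this step's barrier at M06-2X/def2-TZVP is 2.5 kcal/mol off the one at ωB97M-V/def2-TZVP; adding the median gives 60.4 kcal/mol and leaves 0.8 kcal/mol: within the allowance. This step belongs to the 44 steps counted.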